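You have one bond to make and one to break in `CC(=O)N(C)[C:6]#[C:4][CH2:2][O:9][CH:3]=[CH2:1]>>CC(=O)N(C)[C:6]([CH2:1][CH:3]=[O:9])=[C:4]=[CH2:2]`: C1-C6 has to form and O9-C2 has to break. The step drawn here, read from left to right, is a propargyl Claisen-type [3,3]-sigmatropic rearrangement to an allene.

What are you looking at on the left? Start at the nitrogen. It bears a methyl group and an acetyl group, and its third bond goes to C6. C6 is one end of a carbon-carbon triple bond, and C4 is the other end. C4 is joined to the methylene carbon C2, and C2 carries O9. From O9 the chain runs on to C3, a carbon with one hydrogen, and C3 is double-bonded to C1, a methylene end. Read it as one open chain of six atoms: C1, C3, O9, C2, C4, C6.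

Where do the two ends of that chain meet? C1-C6 is the new bond, and at the saddle point the six reacting atoms form a ring. What becomes of the bonds in between? O9-C2 breaks, and C3-O9 rises to a double bond. C1-C3 drops to a single bond. C2-C4 rises to a double bond, and C4-C6 goes from a triple bond to a double bond. Does O9 leave the molecule? No, it stays tied to C3. No bond at the methyl group or the acetyl group changes as drawn.

What is new on the right? C3 is now an aldehyde carbon, and C1 is a methylene linking it to C6. C6, C4 and C2 form the allene, with the nitrogen on C6 and C2 as its methylene end.

Barriers from the reactant at its lowest located minimum, in electronic energy, in the gas phase, on geometries optimised at B3LYP-D3(BJ)/def2-SVP. From B3LYP-D3(BJ)/def2-SVP to B3LYP-D3(BJ)/def2-TZVP this step's barrier goes from 26.5 kcal/mol to 25.3 kcal/mol: by -1.2 kcal/mol. That move has a median of -1.1 kcal/mol in its class (112 steps computed alike) and runs from -1.8 kcal/mol to +0.3 kcal/mol in eight of ten: this step lies inside that span. The barrier at B3LYP-D3(BJ)/def2-SVP with the class's median added came within 1.4 kcal/mol of the barrier at B3LYP-D3(BJ)/def2-TZVP in eight of ten or more of these steps: allow for as much on a next step of the class. For this step too the sum came within the allowance: 25.4 kcal/mol, 0.1 kcal/mol from its barrier at B3LYP-D3(BJ)/def2-TZVP; without the median added the miss is 1.2 kcal/mol; this step is one of the 112 steps counted.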